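The reactant `N[CH2:8][CH2:7][N:4]([NH2:1])O` is a two-carbon chain. C8 bears an amino group and the hydrogen H8, and its neighbour C7 is a methylene carbon bonded to N4. N4 carries a hydroxy group and the terminal nitrogen N1, on which H1 sits. The labelled reaction is `N[CH2:8][CH2:7][N:4](O)[NH2:1]>>N[CH:8]=[CH2:7].[H][H].[H]/[N:1]=[N:4]/O`. Read around the molecule, the atoms H8, C8, C7, N4, N1 and H1 make up a ring of six reacting atoms. Three bonds are lost as drawn: C8-H8 breaks, C7-N4 breaks and N1-H1 breaks. One new bond appears: H1-H8 forms. The two hydrogens leave as dihydrogen `[H][H]`. In the drawn products C7-C8 rises to a double bond in `C=CN`. Likewise N4-N1 rises to a double bond in `[H]/N=N/O`.

From the structures alone, the forecaster reasoned that the two hydrogens differ in polarity. H1 on nitrogen was thought to be protic, while H8 was expected to leave with hydride-like character because the amino-bearing carbon could support positive character. The forecaster argued that the amino group should make the loss of H8 the leading event. It reasoned that the rupture of C7-N4 would be driven mainly by the double bond developing between the two nitrogens, and that this would come only once the hydrogens had begun to pair. The forecaster therefore expected C8-H8 to change before C7-N4, in a path of two stages with hydrogen transfer followed by cleavage. The forecaster judged such cyclic losses of dihydrogen to be costly because two strong bonds to hydrogen would have to break and the new bond would demand a tight arrangement. It thought that the hydroxy and amino groups would ease the cost somewhat. The transition state was expected to lie midway in the hydrogen coordinates.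

Two conventions are needed to follow the path: what follows is electronic energy at B3LYP-D3(BJ)/def2-SVP in the gas phase wherever nothing else is named, with each barrier counted from the minimum at the reactant end of the path, and bond orders are Wiberg bond orders in the IAO basis. The place to look at the start is the six-atom ring itself, with the two hydrogens still on their parent atoms: 1% into the stretch of the path in which the bonds change, the electronic energy at B3LYP-D3(BJ)/def2-SVP in the gas phase stands at 20.8 kcal/mol above the minimum at the reactant end of the path; H1-H8 is 1.65 Å long (bond order 0.02), C8-H8 is 1.12 Å long (0.90), C7-N4 is 1.78 Å long (0.86), N1-H1 is 1.05 Å long (0.88). The next thing to watch is the distance between H8 and H1 and the state of the three breaking bonds around the top of the profile. The calculation places the top as follows: the transition state comes at 44% of the stretch of the path in which the bonds change. Just past it, 50% into the stretch of the path in which the bonds change, the electronic energy at B3LYP-D3(BJ)/def2-SVP in the gas phase stands at 61.2 kcal/mol above the minimum at the reactant end of the path; H1-H8 is 0.87 Å long (bond order 0.63), C8-H8 is 1.70 Å long (0.21), C7-N4 is 2.05 Å long (0.38), N1-H1 is 1.51 Å long (0.27).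

On the two bonds to hydrogen, the calculation finds that along the path C8-H8 and N1-H1 change together. On the sequence of hydrogen loss and cleavage: the blind forecast that C8-H8 would change before C7-N4 along the path has the numbers leaning in its favour: just past the transition state they put C8-H8 ahead, though not by enough on every measure for a firm call. On the shape of the path: the forecast that the path would run in two stages does not hold: the path runs in one stage. On the position of the saddle point: the forecast that the transition state would be central holds: judged by how far the bond changes have come, the transition state is central.

How high is the climb? The calculation gives a barrier of 62.1 kcal/mol in electronic energy above the minimum at the reactant end of the path at B3LYP-D3(BJ)/def2-SVP in the gas phase. With the energy re-evaluated on the same geometry, it gives a barrier of 73.7 kcal/mol in electronic energy above the minimum at the reactant end of the path at ωB97M-V/def2-TZVP//B3LYP-D3(BJ)/def2-SVP in the gas phase. On the height: the blind forecast of 48.0 kcal/mol for the barrier in electronic energy above the minimum at the reactant end of the path at B3LYP-D3(BJ)/def2-SVP in the gas phase was 14.1 kcal/mol too low.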